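`NC(=O)c1nc(-c2c(F)cccc2Cl)oc1Nc1cc[c:6]([C:2](=O)[N:3]2[CH2:7][CH2:4][O:1][CH2:5][CH2:8]2)cc1`

The drawing opens at a benzene ring with fluorine and chlorine on the carbons flanking its link to an oxazole. That oxazole carries a primary carboxamide on the carbon beside its ring nitrogen, and an amine nitrogen on the carbon beside its ring oxygen. The amine nitrogen leads to another benzene ring, and at the opposite corner of that ring C6 holds the carbonyl carbon C2. C2 is bonded to N3, the amide nitrogen of a morpholine ring that runs through C7, C4, O1, C5 and C8 and back to N3. The moving part is this ring, C8-C5-O1-C4-C7-N3. No bond forms or breaks: this is a morpholine ring leaving its chair.

Before any calculation, the forecaster took this for a simple saturated ring that must leave its chair over a half-chair-like crest, where several ring torsions approach eclipsing. O1, carrying no hydrogens and having shorter carbon-oxygen bonds and a softer angle, seemed likely to trim the torsional cost, though the eclipsing of C4-C7 and C5-C8 and the lost gauche arrangements around oxygen still had to be paid for. N3 appeared nearly planar, its lone pair delocalised into the C2 carbonyl, and that flattened corner suggested a chair already part of the way to the crest. C7 and C8 seemed strained against the carbonyl oxygen and the aryl ring at C6, and the forecaster reasoned that twisting should ease some of this, lowering both the barrier and the end energy a little. The aryl amide looked too remote from O1 to matter, the fluoro-chloro aryl oxazole portion was set aside, and no significant hydrogen bond to O1 seemed at risk in the gas phase, provided the rest of the molecule stayed put. On these grounds the forecaster set the twist-boat a moderate step above the chair, with the crest well above that.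

The medium is the gas phase, the energy electronic, the zero the starting minimum. The neural network potential OrbMol v2 stands in for ωB97M-V/def2-TZVPD throughout; only one starting conformer was followed. From the chair the ring goes over to a twist-boat. The path crosses a saddle point 8.2 kcal/mol above the start. The forecast of 10.0 kcal/mol for the barrier was 1.8 kcal/mol too high. The step ends 4.1 kcal/mol above where it began. The guess for end minus start, 5.5 kcal/mol, lay 1.4 kcal/mol too high. The twist-boat then faces 4.1 kcal/mol for the reverse step.

What happens at the amide nitrogen? The total of the bond angles around N3 moves from about 355° through 358° at the top of the barrier to about 355°. The departure from flat about C2-N3 measures about 15° at the top of the barrier. How far does the ring pucker along the path? The total pucker of the ring is 0.55 Å in the chair, 0.58 Å at the top of the barrier and 0.73 Å in the twist-boat. Other ways out of this chair, and the other chair, were not computed.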